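`COC/[N:8]=[C:9](\C)[O:3][C:6](C)=O>>COC[N:8]([C:9](C)=[O:3])[C:6](C)=O`

`CC/[N:8]=[C:9](\C)[O:3][C:6](C)=O>>CC[N:8]([C:9](C)=[O:3])[C:6](C)=O`

As drawn, from left to right, either reaction is a Mumm rearrangement.

The single change between the two structures lies on N8: the methoxymethyl member carries a methoxymethyl group there, and the ethyl member carries an ethyl group. The rest of the two molecules is drawn alike. In each reactant, N8 is double-bonded to C9, and C9 also bears a methyl group and O3. O3 links C9 to C6, the carbonyl carbon of an acetyl group. In both reactions this acetyl group moves from oxygen to nitrogen: the new bond N8-C6 forms, and O3-C6 breaks. C9-O3 rises to a double bond, and C9-N8 drops to a single bond. The changed group sits directly on N8, an atom that gains a bond to C6, and none of the group's own bonds change as drawn. In the methoxymethyl member, the group's oxygen stands two bonds from N8. Each product is an imide, in which N8 bears two acetyl groups, one containing C6 and the other containing C9 and O3, and keeps its original group as its third substituent.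

Each structure is the one optimised at B3LYP-D3(BJ)/def2-SVP, whatever the level of its energy; no lower barrier is named where the two lie within 1.0 kcal/mol; the kind of energy and the medium stay the same throughout: electronic energy, in the gas phase; the zero of both barriers is the reactant at its lowest located minimum.

The methoxymethyl member's barrier stands at 16.7 kcal/mol and the ethyl member's at 19.0 kcal/mol at B3LYP/def2-SVP; the methoxymethyl member's is the lower by 2.3 kcal/mol.

For the methoxymethyl member the barrier at B3LYP-D3(BJ)/def2-SVP is 16.4 kcal/mol, for the ethyl member it is 18.1 kcal/mol: the two lie 1.7 kcal/mol apart, and the methoxymethyl member has the lower barrier.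

The methoxymethyl member's barrier moves by -0.3 kcal/mol from B3LYP/def2-SVP to B3LYP-D3(BJ)/def2-SVP, the ethyl member's by -0.9 kcal/mol; the gap between the two, counted as the ethyl member's barrier less the methoxymethyl member's, changes from +2.3 kcal/mol to +1.7 kcal/mol, by 0.6 kcal/mol.

With 136 pairs of 109 reactions of this class counted, a gap moves by 0.6 kcal/mol in the median where a barrier moves by 1.3 kcal/mol (sizes alone), and by 1.4 kcal/mol or less in eight pairs of ten; among the 92 pairs with a called gap at B3LYP/def2-SVP the order is the same at B3LYP-D3(BJ)/def2-SVP for 67, the other way round for none and too close to call for 25; this pair is among those counted.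

As for a further pair of this class, the gap at B3LYP/def2-SVP stands for the gap at B3LYP-D3(BJ)/def2-SVP, give or take 1.4 kcal/mol in eight cases of ten; against a gap's 0.6 kcal/mol, a barrier's own median move is 1.3 kcal/mol: twice as much or more; these numbers are on the change of level alone, not on how true either level is.

The gap of this pair moves by 0.6 kcal/mol, which lies within the 1.4 kcal/mol that covers eight cases of ten; the order of the two holds, with the methoxymethyl member the lower at B3LYP/def2-SVP as at B3LYP-D3(BJ)/def2-SVP.

How often such an estimate holds was counted on some computed cases of the class; for further cases it may hold less often.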